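Start with what sits on the reacting atoms in `CC(=O)[CH:4]=[N+:6]=[N-:8].NC(=O)[CH:1]=[CH2:9]>>CC(=O)[C@@H:4]1[N:6]=[N:8][C@H:1](C(N)=O)[CH2:9]1`. The diazo carbon C4 carries one hydrogen and an acetyl group, so a ketone carbonyl stands right beside it. Beyond C4 come the nitrogens N6 and N8, with N8 at the end of the chain. As drawn, N6 bears the formal plus and N8 the formal minus. On the other partner, C1 carries one hydrogen and a primary amide, and C9 is the unsubstituted methylene end of the alkene. So each partner has a carbonyl group attached to one of its reacting carbons.

A three-atom unit meets a two-atom unit, which makes this a cycloaddition. Which end goes to which? The product as drawn settles that: C4 bonds to the methylene carbon C9, and N8 bonds to C1, the carbon bearing the amide. Walk around `CC(=O)[C@H:4]1[CH2:9][C@@H:1](C(N)=O)[N:8]=[N:6]1` and you meet C4, N6, N8, C1, C9 and then C4 again: a five-membered ring with two nitrogens in it, a pyrazoline. N6 and N8 both stay in that ring, joined by a double bond. The product holds every atom of both partners, and the formal charges of the diazo unit are gone from it. The acetyl group ends up on C4 and the amide on C1, with the methylene C9 between them, and each of these two substituted carbons has a nitrogen as a ring neighbour. Both are stereocentres as drawn. The acetyl and amide groups come through unchanged. At the saddle point of this step, the reacting atoms form a ring of five atoms.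

Energies are electronic, at B3LYP-D3(BJ)/def2-SVP; the barrier is counted from the complex of the two partners; each number in a solvent rests on single points at the gas-phase geometries and is set against the gas phase; 0.5 kcal/mol or less counts as about the same. For this step the calculation finds a barrier of 15.1 kcal/mol in the gas phase. In acetonitrile the conductor-like model raises the barrier by 1.1 kcal/mol and SMD raises it by 0.8 kcal/mol. In toluene the conductor-like model raises the barrier by 0.6 kcal/mol and SMD raises it by 0.5 kcal/mol: the second counts as about the same as in the gas phase. In the conductor-like model the barrier comes out about the same in acetonitrile and in toluene: 0.5 kcal/mol apart. The charges are IAO charges. The labelled atoms are the diazo carbon C4, its nitrogens N6 and N8, and the alkene carbons C1 and C9: C4-C9 and N8-C1 form, C4-N6 drops to a single bond, C9-C1 drops to a single bond, and N6-N8 is drawn double on both sides. Signs aside, the labelled atoms bear 0.23 e less charge at the transition state than at the reactant end of the path. Of every 100 steps computed alike whose labelled atoms bear over 0.10 e less charge, signs aside, at the transition state, acetonitrile in the conductor-like model lowers the barrier in 31, leaves it about the same in 36 and raises it in 33: this step is one of the 33 with the higher barrier; in SMD acetonitrile raises this step's barrier.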